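Take the ring of four reacting atoms at the saddle point, and read it from the reaction as drawn: `C[C:3](=O)[NH:2]N[CH:7]=[O:8]>>C[C:3](=O)[O:8][CH:7]1N[NH:2]1`. The bonds that change in this step: a carbon-nitrogen bond forms, a carbon-oxygen bond forms, a carbon-nitrogen bond breaks and a carbon-oxygen double bond becomes a single bond; the members of its class, steps that start from one molecule, drawn from two public data sets and recomputed here, share this pattern. For the class it counts which bonds change and which of them share an atom, nothing else in the molecule; no member has more than 9 non-hydrogen atoms. Which atoms make up that ring? Going round it, you meet N2, C3, O8 and C7. What is the reactant? It is a chain of two nitrogen atoms, each carrying one hydrogen and one acyl group. N2 bears the acetyl group, whose carbon C3 also holds a methyl group and a doubly bonded oxygen. The second nitrogen has no label and bears the formyl group, whose carbon C7 holds one hydrogen and a double bond to O8. Note that N2 and C7 are both bonded to this unlabelled nitrogen. What has to change? N2-C3 breaks, and C3-O8 forms, which moves the acetyl group from nitrogen to oxygen. N2-C7 forms, and C7-O8 drops to a single bond. What is new in the product? You now have a ring of three atoms: C7, N2 and the unlabelled nitrogen. C7 bears one hydrogen and O8, and O8 links it to C3, giving an ester group. One level throughout, B3LYP-D3(BJ)/def2-SVP, gas phase, geometries and harmonic frequencies included; in this class one molecule passes through the saddle point; each barrier is taken from the minimum at the reactant end of the path. Zero-point energy is what a molecule's vibrations keep at absolute zero; a barrier takes in its change from starting point to saddle point. This step's barrier is 76.2 kcal/mol in electronic energy and 74.7 kcal/mol with zero-point energy: a correction of -1.5 kcal/mol. The class is counted over 104 steps: their median correction is -1.8 kcal/mol, and four in five of them fall between -3.2 kcal/mol and -0.8 kcal/mol; the step told here lies inside that range. An estimate for a further step of the class: its electronic barrier with 1.8 kcal/mol taken off, give or take 1.4 kcal/mol; at least four counted steps in five bear that out. What the median correction gives here, 74.4 kcal/mol, misses the computed 74.7 kcal/mol by 0.3 kcal/mol: inside the margin.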